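What has to happen to the bonds in `N/[C:8](=[N:9]\O)[O:7][CH3:5]>>N[C:8]([N:9](O)[CH3:5])=[O:7]`, and how high is the barrier for it?

C5-N9 has to form and C5-O7 has to break. In this step, as in every member of its class, a carbon-nitrogen bond forms, a carbon-oxygen bond breaks, a carbon-oxygen single bond becomes a double bond and a carbon-nitrogen double bond becomes a single bond; the members are steps that start from one molecule, all from two public data sets and recomputed here. Of a structure only the changing bonds, and which of them have an atom in common, decide on membership; 9 non-hydrogen atoms is the largest member's size.

The reactant is one open-chain, uncharged molecule of six non-hydrogen atoms, built around C8. That carbon has three neighbours: an amino group, O7 by a single bond and N9 by a double bond. O7 links C8 to the methyl carbon C5, which bears three hydrogens. N9 carries a hydroxyl group as its other neighbour, and the oxygen of that group is a different atom from O7. Along the chain, C5 and N9 stand three bonds apart, with O7 and C8 between them. The methyl group changes place: C5 gives up O7 and takes N9 as its partner, within the one molecule. On the central carbon, C8-O7 rises to a double bond and C8-N9 drops to a single bond. At the saddle point the reacting atoms C5, O7, C8 and N9 form a ring of four atoms. The product, also uncharged, is a urea: the new C5-N9 bond gives N9 a methyl group beside its hydroxyl group, and O7 is now a carbonyl oxygen on C8.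

The geometries come from B3LYP-D3(BJ)/def2-SVP; the barriers, electronic energies in the gas phase, count from the minimum at the reactant end of the path. From B3LYP-D3(BJ)/def2-SVP to ωB97M-V/def2-TZVP this step's barrier goes from 55.2 kcal/mol to 58.6 kcal/mol: by +3.4 kcal/mol. Its class, 50 steps computed alike, has a median of +1.5 kcal/mol for that change, with eight of ten from +0.1 kcal/mol to +4.7 kcal/mol: this step lies inside that span. The class's median move, +1.5 kcal/mol, is smaller than the allowance, so it is the allowance that counts; for a next step of this class computed alike, add the class's median to its barrier at B3LYP-D3(BJ)/def2-SVP and allow 3.2 kcal/mol either way for the barrier at ωB97M-V/def2-TZVP: of the steps counted, eight of ten or more bear that out. With nothing added this step's barriers at B3LYP-D3(BJ)/def2-SVP and at ωB97M-V/def2-TZVP lie 3.4 kcal/mol apart; the class's median added gives a sum of 56.7 kcal/mol, 1.9 kcal/mol away: within the allowance. This step belongs to the 50 steps counted.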